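Question: how high does the calculation put the barrier of this step at each of three levels of theory, and what is its reaction energy at each?

In the step `F[C:8](=[CH2:2])[CH:9]=[O:4].C/[CH:6]=[CH:1]\c1cc(F)cc(F)c1>>C[C@H:6]1[O:4][CH:9]=[C:8](F)[CH2:2][C@H:1]1c1cc(F)cc(F)c1`, C8 carries a fluorine atom and stands between two double-bonded ends: the methylene end C2 on one side, and on the other the aldehyde carbon C9 with its oxygen O4. In the partner, C1 and C6 are joined by a double bond. C6 carries a methyl group, and C1 carries a phenyl ring with two fluorine atoms.

The product is a ring of six atoms: O4, C9, C8, C2, C1 and C6. Reading the two sides against each other, C2-C1 forms and O4-C6 forms. C2-C8 drops to a single bond, C9-O4 drops to a single bond and C1-C6 drops to a single bond, while C8-C9 rises to a double bond. The step drawn here, read from left to right, is a hetero-Diels-Alder reaction of a heterodiene with an alkene. At the saddle point the reacting atoms form a ring of six atoms, and the shape is exo.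

The saddle point and the minima on both sides were optimised at B3LYP-D3(BJ)/def2-SVP. The two other levels, B3LYP-D3(BJ)/6-31G(d) and M06-2X/6-31G(d), are single points on those geometries. What does each of them do to the barrier, and how high is the barrier at each?

The setting, unless another is named: electronic energy, B3LYP-D3(BJ)/def2-SVP, the gas phase, with a barrier measured from the separated molecules. The next level keeps the functional and changes the basis set. With B3LYP-D3(BJ)/def2-SVP as the reference, B3LYP-D3(BJ)/6-31G(d)//B3LYP-D3(BJ)/def2-SVP moves the barrier, counted from the separated molecules, by no more than 0.5 kcal/mol, in electronic energy in the gas phase: the two values count as about the same. The last level keeps that basis set and changes the functional. With B3LYP-D3(BJ)/def2-SVP as the reference, M06-2X/6-31G(d)//B3LYP-D3(BJ)/def2-SVP gives a barrier, counted from the separated molecules, that is 3.4 kcal/mol higher, in electronic energy in the gas phase.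

How high, then, is the barrier itself? With the saddle point and the minima on both sides kept as optimised at B3LYP-D3(BJ)/def2-SVP, the barrier in electronic energy above the separated molecules in the gas phase comes to 19.1 kcal/mol at B3LYP-D3(BJ)/def2-SVP, 18.6 kcal/mol at B3LYP-D3(BJ)/6-31G(d) and 22.5 kcal/mol at M06-2X/6-31G(d).

Now the reaction energies, with the levels in the same sequence. From the two reactants to the ring, the calculation arrives at a reaction energy of -30.1 kcal/mol between the separate, relaxed molecules of the two sides, in electronic energy at B3LYP-D3(BJ)/def2-SVP in the gas phase. The basis set change brings a reaction energy of -29.5 kcal/mol between the separate, relaxed molecules of the two sides, in electronic energy at B3LYP-D3(BJ)/6-31G(d)//B3LYP-D3(BJ)/def2-SVP in the gas phase. The change of functional brings a reaction energy of -36.2 kcal/mol between the separate, relaxed molecules of the two sides, in electronic energy at M06-2X/6-31G(d)//B3LYP-D3(BJ)/def2-SVP in the gas phase.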